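In `[CH:5]#[N+:1][S-:2].N#CC/[N:9]=[CH:4]/c1ccccc1>>N#CC[N:9]1[S:2][N:1]=[CH:5][C@@H:4]1c1ccccc1`, the imine carbon C4 carries a phenyl group and one hydrogen, and the imine nitrogen N9 carries a methylene group that bears a cyano group. On the other partner, C5 carries one hydrogen and is joined through N1 to the terminal sulfur S2, with a formal positive charge on N1 and a formal negative charge on S2. Two bonds form, C5-C4 and S2-N9, and C4-N9 drops to a single bond. C5-N1 is drawn triple on the left and double on the right. A five-membered ring of C4, C5, N1, S2 and N9 closes, with the phenyl group on C4. As drawn, from left to right, this step is a 1,3-dipolar cycloaddition of a nitrile sulfide to an imine. This way round is computed here as a rival to the other one; whether partners of these two kinds take it in an experiment is not said here.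

The saddle point and the minima on both sides were optimised at B3LYP-D3(BJ)/def2-SVP, and every other level here is a single point on these geometries. How high is the barrier, what is the reaction energy, and how far do these numbers differ from one level to another? Energies are given in electronic energy at B3LYP-D3(BJ)/def2-SVP in the gas phase, unless something else is named, and a barrier is counted from the separated molecules. With the optimised structures, the calculation arrives at a barrier of 9.4 kcal/mol in electronic energy above the separated molecules at B3LYP-D3(BJ)/def2-SVP in the gas phase. For the overall step it has a reaction energy of -24.6 kcal/mol in electronic energy between the separate, relaxed molecules of the two sides at B3LYP-D3(BJ)/def2-SVP in the gas phase.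

Of the other levels, B3LYP-D3(BJ)/def2-TZVP keeps the functional of the geometry's level and changes the basis set alone. Its single point yields a barrier of 12.2 kcal/mol in electronic energy above the separated molecules at B3LYP-D3(BJ)/def2-TZVP//B3LYP-D3(BJ)/def2-SVP in the gas phase. The overall step stands at a reaction energy of -23.1 kcal/mol in electronic energy between the separate, relaxed molecules of the two sides at B3LYP-D3(BJ)/def2-TZVP//B3LYP-D3(BJ)/def2-SVP in the gas phase. In electronic energy in the gas phase, the change from B3LYP-D3(BJ)/def2-SVP to B3LYP-D3(BJ)/def2-TZVP//B3LYP-D3(BJ)/def2-SVP raises the barrier, counted from the separated molecules, by 2.8 kcal/mol.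

Next comes M06-2X/6-311+G(d,p), one of two levels that differ from the geometry's level in both functional and basis set. Its single point returns a barrier of 14.0 kcal/mol in electronic energy above the separated molecules at M06-2X/6-311+G(d,p)//B3LYP-D3(BJ)/def2-SVP in the gas phase. For the overall step, the same single points provide a reaction energy of -28.1 kcal/mol in electronic energy between the separate, relaxed molecules of the two sides at M06-2X/6-311+G(d,p)//B3LYP-D3(BJ)/def2-SVP in the gas phase. In electronic energy in the gas phase, the change from B3LYP-D3(BJ)/def2-SVP to M06-2X/6-311+G(d,p)//B3LYP-D3(BJ)/def2-SVP raises the barrier, counted from the separated molecules, by 4.6 kcal/mol.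

The remaining single point on these geometries comes out with a barrier of 15.3 kcal/mol in electronic energy above the separated molecules at ωB97X-D/6-311+G(d,p)//B3LYP-D3(BJ)/def2-SVP in the gas phase. The overall step comes out with a reaction energy of -28.2 kcal/mol in electronic energy between the separate, relaxed molecules of the two sides at ωB97X-D/6-311+G(d,p)//B3LYP-D3(BJ)/def2-SVP in the gas phase. In electronic energy in the gas phase, the change from B3LYP-D3(BJ)/def2-SVP to ωB97X-D/6-311+G(d,p)//B3LYP-D3(BJ)/def2-SVP raises the barrier, counted from the separated molecules, by 5.9 kcal/mol.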